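`N#Cc1ccc([C:5](c2ccc(C#N)cc2)=[O+:4][O-:1])cc1.[OH2:3]>>N#Cc1ccc([C:5](c2ccc(C#N)cc2)([O:4][OH:1])[OH:3])cc1`

`c1cncc([C:5](c2cccnc2)=[O+:4][O-:1])c1.[OH2:3]>>c1cncc([C:5](c2cccnc2)([O:4][OH:1])[OH:3])c1`

The pair shown is made of two reactions of a single class: from left to right as drawn, an addition of the O-H bond of a single water or alcohol molecule across a carbonyl oxide, computed in the gas phase each time.

Both reactions share one reacting core: on each left-hand side C5 is doubly bonded to O4, O4 is bonded to O1, and a separate water molecule supplies O3 and H3. In the carbonyl oxide as drawn, O4 bears a formal positive charge and O1 a formal negative charge. The right-hand side of each reaction is one neutral molecule, in which C5 bears a hydroxyl group through O3 and a chain through O4 that ends in O1 and H3. Two bonds stand on the right-hand side that the left-hand side lacks: C5-O3 forms between the carbon and the water oxygen, and O1-H3 forms at the terminal oxygen. One bond is gone: O3-H3 breaks. C5-O4 drops to a single bond, and both formal charges are gone. The two reactions differ in the aromatic groups alone. The 4-cyanophenyl member carries two 4-cyanophenyl groups and the 3-pyridyl member two 3-pyridyl groups, and on both sides of either reaction each group sits directly on C5, an atom whose bonds change. Within a 4-cyanophenyl group, the cyano group stands further off, on the ring carbon opposite the one bonded to C5. Within a 3-pyridyl group, the ring nitrogen stands further off too, separated from that ring carbon by one other ring carbon.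

Right-hand side less left-hand side, taken between the separate, relaxed molecules of the two sides: that is either member's reaction energy; the reaction energies compared are electronic ones, from the single level B3LYP-D3(BJ)/def2-SVP; the structures of reactants and products were optimised once, in the gas phase, and both media use them; two reaction energies within 1.0 kcal/mol of each other are too close to call; otherwise the more negative one is named as the lower. The 4-cyanophenyl member has a reaction energy of -42.7 kcal/mol in the gas phase, the 3-pyridyl member one of -40.6 kcal/mol; the difference comes to 2.1 kcal/mol, and the lower value belongs to the 4-cyanophenyl member. For the reaction energy in a conductor-like polarizable continuum model of toluene the calculation returns -40.2 kcal/mol for the 4-cyanophenyl member and -38.0 kcal/mol for the 3-pyridyl member; the difference comes to 2.2 kcal/mol, and the lower value belongs to the 4-cyanophenyl member. On paper, the 3-pyridyl member's reaction forwards and the 4-cyanophenyl member's backwards add up to an exchange, whose energy is the 3-pyridyl member's reaction energy less the 4-cyanophenyl member's. The 4-cyanophenyl member's reaction energy shifts by +2.5 kcal/mol between the gas phase and the conductor-like model of toluene; the 3-pyridyl member's shifts by +2.6 kcal/mol; the difference was +2.1 kcal/mol and becomes +2.2 kcal/mol: a change of 0.1 kcal/mol. For this class the count runs over 132 pairs, which draw on 95 reactions: by size, reaction energies shift by 3.6 kcal/mol in the median and differences change by 0.3 kcal/mol; eight in ten differences change by no more than 0.7 kcal/mol; of 87 pairs with a lower member in the gas phase, that member is still the lower in the conductor-like model of toluene in 81, the other one in none, and the call is too close in 6; that count includes this pair. Given a further pair from this class, the difference in the gas phase is kept as the estimate in the conductor-like model of toluene, with 0.7 kcal/mol either way covering eight cases out of ten; the lower member stays the lower in 81 of 87 pairs that can be ranked; single reaction energies are shifted at least twice as much, 3.6 kcal/mol against 0.3 kcal/mol in the median; the counts compare one setting with the other and give no verdict on the continuum model. This pair's own difference changes by 0.1 kcal/mol between the two settings, within the rule's 0.7 kcal/mol; the ranking is the same both times: the 4-cyanophenyl member lies lower in the gas phase and in the conductor-like model of toluene.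

How often such an estimate holds was counted on some computed cases of the class; for further cases it may hold less often.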